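Two bonds have to be made in `FC(F)[C:4]#[N+:5][S-:8].C1C[C:3](=[O:1])CCO1>>FC(F)[C:4]1=[N:5][S:8][C:3]2(CCOCC2)[O:1]1`, C4-O1 and S8-C3, while C4-N5 goes from a triple to a double bond and O1-C3 drops to a single bond. The step drawn here, read from left to right, is a 1,3-dipolar cycloaddition of a nitrile sulfide to a carbonyl group.

Neither of those two atom pairs comes apart, and every other bond of both molecules stays as drawn. The nitrile sulfide is a chain of three heavy atoms, C4, N5 and S8. C4 carries a difluoromethyl group and is triply bonded to N5. N5 bears a formal positive charge and S8 a formal negative charge, and S8 has no other substituent. The partner is a saturated six-membered cyclic ketone. Its ring holds the carbonyl carbon C3 and, across the ring from it, an ether oxygen, with two methylene groups between them on each side. C3 is doubly bonded to O1 and joined to two of those methylene groups. The two ends of the chain, C4 and S8, each meet one end of the carbonyl group: C4 meets O1, and S8 meets C3.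

The product holds a new five-membered ring, made up of oxygen, carbon, nitrogen, sulfur and carbon, and both formal charges are gone. C3 is now a spiro centre, bearing O1, S8 and two methylene carbons of the intact six-membered ring. C4 bears the difluoromethyl group and O1 and keeps a double bond to N5, which is singly bonded to S8.

Electronic energies in the gas phase, barriers from the separated molecules; both levels on geometries from B3LYP-D3(BJ)/def2-SVP. 3.5 kcal/mol at B3LYP-D3(BJ)/def2-SVP, 6.7 kcal/mol at B3LYP-D3(BJ)/def2-TZVP: this step's barrier moves by +3.2 kcal/mol between the two. Eight of ten of the 44 steps of its class computed alike show a move between +2.3 kcal/mol and +4.1 kcal/mol, with a median of +3.3 kcal/mol: this step lies inside that span. Add the class's median to a barrier at B3LYP-D3(BJ)/def2-SVP: in eight of ten or more of these steps the sum lay within 1.0 kcal/mol of the barrier at B3LYP-D3(BJ)/def2-TZVP; on a next step of the class allow for as much. For this step the sum is 6.8 kcal/mol and the barrier at B3LYP-D3(BJ)/def2-TZVP 6.7 kcal/mol: 0.1 kcal/mol apart, within the allowance; taken as it is, the barrier at B3LYP-D3(BJ)/def2-SVP misses that at B3LYP-D3(BJ)/def2-TZVP by 3.2 kcal/mol; this step is one of the 44 steps counted.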